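Notes on this one. Bonds to make and break in `C[C:9]1=[CH:7][CH2:1][C:3](c2cccc(Cl)c2)=[CH:11][CH2:5]1>>C[c:9]1[cH:7][cH:1][c:3](-c2cccc(Cl)c2)[cH:11][cH:5]1.[H][H]`: H1-H5 forms, H1-C1 breaks, C5-H5 breaks. That is one bond made and two broken, and all three involve the hydrogens named H1 and H5.

Reactant as drawn: a six-membered ring, a cyclohexadiene. Going round it: C1, C7, C9, C5, C11, C3, and back to C1. The double bonds are C7-C9 and C11-C3, and C1 and C5 are the two methylene carbons. Two ring atoms lie between C1 and C5 whichever way round I count. Each of these carbons gives up one named hydrogen and keeps its other, unlabelled one. C9 carries the methyl group. C3 carries the chlorophenyl group, with the chlorine meta to the ring junction. Neither group takes part in any bond change, and C7 and C11 keep their hydrogens.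

Now the ring bonds. All six ring bonds change order on the way to the product ring. C1-C7, C1-C3, C9-C5 and C5-C11 start as single bonds and gain double-bond character: these are the four ring bonds at the two methylene carbons. C7-C9 and C11-C3 start as double bonds and give up double-bond character. What comes out is a biaryl, with the methyl group and the chlorophenyl group para to each other on the new six-membered ring, plus free dihydrogen.

H1 and H5 share no bond in the reactant, and they start on two separate ring carbons. How high is the saddle point between this ring and the two products?

Each number in a solvent rests on single points at the gas-phase geometries, in electronic energy at B3LYP-D3(BJ)/def2-SVP, and is set against the gas phase; the barrier is counted from the minimum at the reactant end of the path; up to 0.5 kcal/mol counts as about the same. For the loss of H1 and H5 as dihydrogen, the calculation gives a barrier of 46.3 kcal/mol in the gas phase. Acetonitrile lowers the barrier by 0.3 kcal/mol in the conductor-like model and leaves it unchanged to the tenth of a kcal/mol in SMD: both count as about the same as in the gas phase. Toluene lowers the barrier by 0.2 kcal/mol in the conductor-like model and raises it by 0.1 kcal/mol in SMD: both count as about the same as in the gas phase. In the conductor-like model the barrier comes out about the same in acetonitrile and in toluene: 0.1 kcal/mol apart. The charges are IAO charges. The named atoms are the ring carbons C1, C3, C5, C7, C9 and C11 and the hydrogens H1 and H5; at them H1-H5 forms, H1-C1 and C5-H5 break, C1-C7, C1-C3, C9-C5 and C5-C11 gain double-bond character, and C7-C9 and C11-C3 give up double-bond character. At the transition state the named atoms bear 0.33 e less charge, signs aside, than at the reactant end of the path. In every 100 steps computed alike whose named atoms bear over 0.10 e less charge, signs aside, at the transition state, acetonitrile in the conductor-like model lowers the barrier in 31, raises it in 34 and leaves it about the same in 35: this step belongs to the 35 with about the same barrier; in SMD acetonitrile leaves this step's barrier about the same.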